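`Br[C:7]([CH:2]=[CH2:3])=[CH2:1].O=C1C=C(Cl)C(=O)[CH:9]=[CH:4]1`

Notes on the halogen pair, for later. Both dienes carry a halogen on C7: bromine in `[CH2:3]=[CH:2][C:7](=[CH2:1])Br`, fluorine in `[CH2:3]=[CH:2][C:7](=[CH2:1])F`. The partner in both is the same quinone, `O=C1[CH:4]=[CH:9]C(=O)C(Cl)=C1`. Its reacting carbons are C4 and C9, and its chlorine sits on a ring carbon that is neither of them. Two bonds form, C3-C4 and C1-C9. C2-C7 rises to a double bond. C3-C2, C7-C1 and C4-C9 each drop to a single bond. The one change is the halogen, and it stands on an atom that forms no new bond itself. C7 is joined directly to C1, one end of the diene. In each member the reacting atoms form a ring of six atoms at an endo transition state.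

The forecaster reasoned that fluorine would pull the diene's highest occupied orbital down and widen the gap to the quinone's empty orbital. Bromine should withdraw much less, and it should leave the diene a better donor toward the quinone. The forecaster expected dispersion contacts between bromine and the quinone ring to lower the transition state somewhat. Fluorine would offer almost none of that. The forecaster judged that neither effect would be large, since C7 would form no new bond. The forecaster concluded that the bromo member would have the lower barrier, and it guessed a size for the gap.

Barriers are counted from the separated molecules; unless something else is named they are given in electronic energy, in the gas phase, at ωB97M-V/def2-TZVP//B3LYP-D3(BJ)/def2-SVP. The blind forecast that the bromo member would have the lower barrier holds: the barrier in electronic energy above the separated molecules at ωB97M-V/def2-TZVP//B3LYP-D3(BJ)/def2-SVP in the gas phase for the fluoro member, 14.6 kcal/mol, is higher than that for the bromo member, 13.1 kcal/mol. On the size of the gap, the blind forecast of 1.2 kcal/mol for the gap by which the bromo member would lie below the other, both barriers taken in electronic energy above the separated molecules at ωB97M-V/def2-TZVP//B3LYP-D3(BJ)/def2-SVP in the gas phase, came out 0.3 kcal/mol too small, which counts as a hit. From fluoro to bromo on C7, the barrier in electronic energy above the separated molecules at ωB97M-V/def2-TZVP//B3LYP-D3(BJ)/def2-SVP in the gas phase of the bromo member lies 1.5 kcal/mol below that of the fluoro member. A second pair of barriers stands beside these: the barrier in electronic energy above the separated molecules at B3LYP-D3(BJ)/def2-SVP in the gas phase for the bromo member, 5.8 kcal/mol, is lower than that for the fluoro member, 7.9 kcal/mol.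

Now the transition states themselves. Bond orders are Wiberg bond orders in the IAO basis and charges are IAO charges, at B3LYP-D3(BJ)/def2-SVP. Along the path, the transition state is early in both members. The halogen's carbon is joined to C1. The bond to ask about next is C1-C9, then C3-C4. At the transition state of the fluoro member, C1-C9 and C3-C4 are about equally far along, and at the transition state of the bromo member, C1-C9 and C3-C4 are about equally far along. Across the pair, the two members are about the same in the share of its change in bond order that C3-C4 has made, the share of its change in bond order that C1-C9 has made, the charge on C3, the charge on C4 and the charge on C9, all at the transition state.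

The step ends in the products `O=C1C=C(Cl)C(=O)[C@@H]2CC(Br)=CC[C@H]12` and `O=C1C(Cl)=CC(=O)[C@@H]2CC=C(F)C[C@H]12`. The reaction energy in electronic energy between the separate, relaxed molecules of the two sides at ωB97M-V/def2-TZVP//B3LYP-D3(BJ)/def2-SVP in the gas phase for the bromo member, -46.0 kcal/mol, is lower than that for the fluoro member, -44.9 kcal/mol.

Back at the transition state, C1 is the atom joined to the halogen's carbon, and the charge on C1 at the transition state of the bromo member, -0.24 e, is more positive than that at the transition state of the fluoro member, -0.29 e. Does the charge on C1 go along with the barrier here?

In this pair the lower barrier in electronic energy above the separated molecules at ωB97M-V/def2-TZVP//B3LYP-D3(BJ)/def2-SVP in the gas phase goes with the less negative charge on C1 at the transition state.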